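On first seeing the two structures, the forecaster thought of a single motion in which a formyl carbon-hydrogen bond adds across a carbon-nitrogen double bond. What has to be known before that thought can be tested? To begin with, who is who: partner A is `[H]/N=C\[CH:2]=O`, which bears C2 and H2, and partner B is `[H]/[N:1]=[CH:7]/C`, which bears N1 and C7. As drawn, N1-C2 forms, C7-H2 forms and C2-H2 breaks, and the C7-N1 bond drops to a single bond. The reacting atoms N1, C2, H2 and C7 close a ring of four atoms at the transition state.

From there the forecaster reasoned toward a barrier. It reasoned that the imine nitrogen would be a fair nucleophile toward the carbonyl carbon, and that the imino group next to that carbon should sharpen its appetite for electrons. Both features were expected to ease the climb. Against them the forecaster argued that the hydrogen would have to travel on a bent path inside the small ring, and that both molecules would pay in distortion for it. The uncatalysed addition was therefore expected to be slow. On geometry, the forecaster thought that four-centre steps should be tight, so that both partial bonds would be developed at the saddle point. It reasoned that the heat released would keep the saddle point from looking like the product. The balance of partly made and partly unmade bonds should then put the transition state in the central region of the path.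

What does the optimised saddle point look like? The bond between nitrogen and the carbonyl carbon is the one to ask about at the start, and the geometry has N1-C2 at 1.76 Å at the transition state, to be set beside N1-C2 at 1.37 Å at the product end of the path. The blind forecast of 1.62 Å for N1-C2 at the transition state was 0.14 Å too short, which counts as a hit. And where is the migrating hydrogen? The same structure shows C7-H2 at 1.55 Å and C2-H2 at 1.31 Å. As to the distance from C7, the forecast of 1.50 Å for C7-H2 was 0.05 Å too short, which counts as a hit.

Lengths alone do not tell how much bonding has changed, and a second measure is needed. Its definition comes with it: the bond orders are of Wiberg's kind, in the IAO basis and the charges are IAO charges, at B3LYP-D3(BJ)/def2-SVP. By that measure N1-C2 has made 44% of its change in bond order at the transition state, and C2-H2 has made 42% of its change in bond order. For the hydrogen's new bond, C7-H2 has made 32% of its change in bond order. Over all of them, the three forming and breaking bonds have made 39% of their change in bond order on average. On the place of the saddle point along the path, the blind forecast that the transition state would be central does not hold: the saddle point is early.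

What does it cost the two molecules to reach this shape? An energy needs a convention: unless something else is named, an energy here is an electronic energy at ωB97M-V/def2-TZVP on geometries from B3LYP-D3(BJ)/def2-SVP in the gas phase, and a barrier is counted from the separated molecules. Splitting the saddle point into its two bent fragments, the electronic distortion energy of partner B at B3LYP-D3(BJ)/def2-SVP in the gas phase, 12.2 kcal/mol, is smaller than that of partner A, 24.2 kcal/mol. Between the fragments the analysis finds an electronic interaction energy of 10.1 kcal/mol between the two distorted partners at the transition state at B3LYP-D3(BJ)/def2-SVP in the gas phase.

How high, finally, is the climb, and how much does the answer depend on the method? Two other methods can be asked. One yields a barrier of 46.6 kcal/mol in electronic energy above the separated molecules at B3LYP-D3(BJ)/def2-SVP in the gas phase. Another yields a barrier of 49.3 kcal/mol in electronic energy above the separated molecules at M06-2X/def2-TZVP//B3LYP-D3(BJ)/def2-SVP in the gas phase. The reference calculation arrives at a barrier of 49.9 kcal/mol in electronic energy above the separated molecules at ωB97M-V/def2-TZVP//B3LYP-D3(BJ)/def2-SVP in the gas phase. The blind forecast of 42.0 kcal/mol for the barrier in electronic energy above the separated molecules at ωB97M-V/def2-TZVP//B3LYP-D3(BJ)/def2-SVP in the gas phase was 7.9 kcal/mol too low.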